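What does a single fluorine on the end of the diene do to the barrier when the diene adds across an aldehyde?

Start with the drawing. The hydrogen member is `[CH2:4]=[CH:2][CH:9]=[CH2:1].c1cc(C[CH:5]=[O:8])ccn1>>c1cc(C[C@@H:5]2[CH2:4][CH:2]=[CH:9][CH2:1][O:8]2)ccn1`. Its diene is `[CH2:4]=[CH:2][CH:9]=[CH2:1]`, with a bare methylene group at each terminus, C4 and C1. Its partner is the aldehyde `[O:8]=[CH:5]Cc1ccncc1`, whose carbonyl carbon C5 carries a methylene group tied to a pyridine ring. C4-C5 forms, C1-O8 forms, and a ring of six atoms closes. Along the way C5-O8, C2-C4 and C1-C9 drop to single bonds and C2-C9 rises to a double bond. The fluoro member keeps the aldehyde and has the diene `[CH2:4]=[CH:2]/[CH:9]=[CH:1]/F`. Its fluorine stands on C1, an atom that gains a bond, the one to O8.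

The forecaster reasoned that fluorine would pull electron density out of the diene and would make it a poorer donor toward the carbonyl. It also expected the lone pairs on fluorine and oxygen to be pushed toward one another as C1-O8 closed. The forecaster judged that any help from fluorine in the product would arrive too late to aid the transition state. The forecaster concluded that the hydrogen member would have the lower barrier, and it guessed a size for the gap as well.

Unless the sentence names something else, read every energy as electronic energy at ωB97M-V/def2-TZVP on geometries from B3LYP-D3(BJ)/def2-SVP in the gas phase and every barrier as measured from the separated molecules. On the ranking of the two members, the blind forecast that the hydrogen member would have the lower barrier does not hold: the barrier in electronic energy above the separated molecules at ωB97M-V/def2-TZVP//B3LYP-D3(BJ)/def2-SVP in the gas phase for the hydrogen member, 23.7 kcal/mol, is higher than that for the fluoro member, 19.8 kcal/mol. The blind forecast of 2.0 kcal/mol for the gap by which the hydrogen member would lie below the other, both barriers taken in electronic energy above the separated molecules at ωB97M-V/def2-TZVP//B3LYP-D3(BJ)/def2-SVP in the gas phase, came out 5.9 kcal/mol too large. In the calculation, the barrier in electronic energy above the separated molecules at ωB97M-V/def2-TZVP//B3LYP-D3(BJ)/def2-SVP in the gas phase of the fluoro member lies 3.9 kcal/mol below that of the hydrogen member.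

Now look inside each transition state. In each member the reacting atoms form a ring of six atoms, and the shape is endo. For the bonds that come next, by bond order is meant the Wiberg bond order in the IAO basis, at B3LYP-D3(BJ)/def2-SVP.

The fluorine stands on C1. The bond to ask about now is C1-O8. The share of its change in bond order that C1-O8 has made at the transition state of the hydrogen member, 35%, is larger than that at the transition state of the fluoro member, 28%. At the other end of the diene stands C4, with its bond to the carbonyl carbon. The two members are about the same in the C4-C5 distance, the C1-O8 distance and the share of its change in bond order that C4-C5 has made, all at the transition state. Within the fluoro member, at the transition state of the fluoro member, C4-C5 is further along than C1-O8.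

As for where the step ends, the reaction energy in electronic energy between the separate, relaxed molecules of the two sides at ωB97M-V/def2-TZVP//B3LYP-D3(BJ)/def2-SVP in the gas phase for the fluoro member, -36.1 kcal/mol, is lower than that for the hydrogen member, -29.3 kcal/mol. For a second look at the two barriers, the barrier in electronic energy above the separated molecules at B3LYP-D3(BJ)/def2-SVP in the gas phase for the fluoro member, 13.7 kcal/mol, is lower than that for the hydrogen member, 17.4 kcal/mol.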